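Take the groups on the reacting atoms in this reaction, as drawn: `C[C@H:8]([C:6](C1CC1)=[O:3])[Si:5](C)(C)C>>C/[CH:8]=[C:6](/C1CC1)[O:3][Si:5](C)(C)C`. As drawn, from left to right, this step is a 1,3-shift of a silyl group from carbon to oxygen.

Start on the left, with the ketone. What does C8 carry? You can count four different neighbours: a methyl group, a hydrogen, the carbonyl carbon C6 and the silicon atom Si5. The drawing gives this centre a defined handedness. What else sits on Si5? Three methyl groups, and with them Si5 is the centre of a trimethylsilyl group. And C6? It is double-bonded to O3, and besides C8 it carries a cyclopropyl group. That group is a three-membered ring of carbon atoms, and none of its atoms has a label. O3 has C6 as its one neighbour on the left.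

Now trace the chain of labelled atoms from Si5: you pass C8, then C6, then O3. Si5 and O3 stand at the two ends of this chain, three bonds apart.

Which bonds change on the way to the right-hand side? Si5-C8 breaks. Si5-O3 forms. C8-C6 rises to a double bond. C6-O3 drops to a single bond. What stays in place? The methyl group and the hydrogen on C8, the cyclopropyl group on C6 and the three methyl groups on Si5 all keep their bonds.

What is new in the product? It is a silyl enol ether, with a carbon-carbon double bond between C8 and C6 and a silicon-oxygen bond that links O3 to the trimethylsilyl group.

In this class one molecule passes through the saddle point; level, geometries and harmonic frequencies: B3LYP-D3(BJ)/def2-SVP, gas phase; both barriers count from the reactant at its lowest located minimum. The energy that vibrations keep at absolute zero, the zero-point energy, differs between starting point and saddle point: that difference is added. A correction of -0.8 kcal/mol leads from 37.4 kcal/mol in electronic energy to 36.6 kcal/mol with zero-point energy. 135 reactions of the class are counted: their median correction is -1.0 kcal/mol, and four of five run from -1.2 kcal/mol to -0.8 kcal/mol. Among these reactions a correction of -1.0 kcal/mol brought the electronic barrier to the one with zero-point energy, within a margin of 0.2 kcal/mol, in at least four cases in five. 37.4 kcal/mol less 1.0 kcal/mol leaves 36.4 kcal/mol; computed: 36.6 kcal/mol; the gap, 0.2 kcal/mol, lies inside the margin.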